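How far along its path does the saddle point of this step lie, and where does that put it among its like?

Good question, and the place to begin is the drawing, with the groups that sit on and next to the atoms that react: `C[B:7](C)[CH2:8][C:3](c1ccncc1)=[O:4]>>C[B:7](C)[O:4][C:3](c1ccncc1)=[CH2:8]`. The step drawn here, read from left to right, is a 1,3-shift of boron from carbon to oxygen in an alpha-boryl ketone.

Take the left side atom by atom. B7 carries two methyl groups, and its third bond goes to C8. C8 is a methylene carbon with two hydrogens, and it stands between B7 and C3. C3 is the carbonyl carbon, double-bonded to O4. Its remaining bond goes to a pyridine ring, so the drawing gives C3 three neighbours: C8, O4 and that ring. The ring has six atoms, five of them carbon and one nitrogen, and the nitrogen stands opposite the point of attachment. O4 is bonded to C3 alone on this side.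

Now read the bonds from left to right. B7-O4 forms, a new bond between the boron and the carbonyl oxygen. B7-C8 breaks, so the boron parts from the methylene carbon. C8-C3 rises to a double bond. C3-O4 drops to a single bond. That makes one bond formed, one bond broken, and two bonds that change their order, all of them among the same four atoms: B7, C8, C3 and O4.

On the right side, B7 still carries its two methyl groups, and its third bond now goes to O4. O4 links B7 to C3. C3 still carries the pyridine ring, and C8 has become a methylene end, keeping its two hydrogens and double-bonded to C3. One molecule goes in and one molecule comes out, made of the same atoms. No hydrogen moves, and the bonds of the methyl groups and of the pyridine ring stand outside the list of bonds that change.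

At B3LYP-D3(BJ)/def2-SVP in the gas phase: electronic energies, counted from the minimum at the reactant end of the path; a bond's progress is the share made of its change in Wiberg bond order between the path's two ends. 8.7 kcal/mol up to the saddle point, -19.4 kcal/mol from end to end of the path. The saddle point has B7-O4 at 1.58 Å (bond order 0.71) and B7-C8 at 1.88 Å (bond order 0.56). 50%: so far, on the mean, the two forming and breaking bonds have come at the saddle point; over 64 steps of the class, computed alike, the median is 52%, and the middle eight tenths run from 49% to 54%: this step lies at the lower edge of that span, within a point of its end. Halved at the median of their reaction energies, -14.2 kcal/mol, these steps show a median of 51% at the saddle points of the more downhill half and of 52% in the other half: within a point of each other: in this class the two halves do not part; this step is of the more downhill half. Three classes, computed alike and ordered by their median reaction energies, each with that median and, behind it, the median of how far the bonds have come at its saddle points: a 1,3-dipolar cycloaddition of a nitrile sulfide to an alkene, 731 steps: -34.9 kcal/mol, 27%; this step's class, 64 steps: -14.2 kcal/mol, 52%; a loss of dihydrogen from a five-membered ring (a 1,4-elimination across the ring), 163 steps: +9.1 kcal/mol, 47%. In 52 of every 100 steps of this step's class the bond that stands in B7-O4's place is further along at the saddle point than the one in B7-C8's, in 0 the other way round; in 48 the two are level or no call can be made; in this step B7-O4 is the further along. Eight of ten or more of the steps of this step's class keep within 3 points of its median; allow for as much on a next step of the class. At the more reliable ωB97M-V/def2-TZVP the median reaction energy for the 1,3-dipolar cycloaddition of a nitrile sulfide to an alkene would be about -45 kcal/mol in place of -34.9 kcal/mol.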